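Let us put the step on the board: `COC(=O)[C:8]1=[C:7](Cl)[N:9](C)[C:4](=[O:6])[C:1]1=[O:2]>>COC(=O)[C:8](/[C:7](Cl)=[N:9]/C)=[C:1]=[O:2].[C-:4]#[O+:6]`.

The forecaster thought that C4-C1 would be the weak bond of the ring, a link between two electron-poor carbonyl carbons set between two strongly dipolar groups. It reasoned that the ring double bond between C7 and C8 would push electrons toward C1 and help the ketene to form.

Let us now read the drawing slowly, atom by atom, since everything else on the board hangs on it. On the left we have a five-membered ring. C4 carries O6 and stands between N9 and C1, and C1 carries O2. Going on round the ring, C8 bears the ester group, C7 bears the chlorine and N9 bears the methyl group. On the right the ring is open, and C4 has gone off with O6 as carbon monoxide.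

The step drawn here, read from left to right, is a loss of carbon monoxide from a pyrrole-2,3-dione to an imidoylketene.

Two bonds break, N9-C4 and C4-C1. In the open chain as drawn, N9-C7 rises to a double bond, C1-C8 rises to a double bond, and C8-C7 drops to a single bond, while in the carbon monoxide C4-O6 rises to a triple bond. C1 ends up as the central carbon of the ketene, still joined to O2.

Now we go back to the line of thought we began with, and take it to its end. The forecaster reasoned that N9-C4 would behave differently, as an amide bond stiffened by donation from the nitrogen lone pair into the carbonyl. It expected that bond to keep partial double-bond character deep into the path. It pictured C4-C1 as well stretched at the transition state and N9-C4 as stretched only in part. The forecaster judged that the transition state should stand midway along the path, with the weak bond well broken and the amide bond still largely in place. The forecaster reasoned that two sigma bonds would have to be largely broken before the new pi systems could compensate, and that this cost should decide the height of the barrier.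

With those expectations on the board, we can turn to the calculation and take one item at a time. How far apart are the atoms at the saddle point? We start at the bond between the two carbonyl carbons. The optimised structures have C4-C1 measuring 1.57 Å at the reactant end of the path and C4-C1 measuring 2.18 Å at the transition state. The forecast of 2.10 Å for C4-C1 came out 0.08 Å too short, which counts as a hit.

Next comes the bond to nitrogen, and here the calculation has N9-C4 measuring 1.41 Å at the reactant end of the path and N9-C4 measuring 2.10 Å at the transition state. On this bond, the forecast of 1.75 Å for N9-C4 came out 0.35 Å too short.

Now the bonding, which we read from the same saddle point. Here the charges are IAO charges and the bond orders are of Wiberg's kind, in the IAO basis. How much of the two breaking bonds is still there? The bond order of N9-C4 at the transition state, 0.29, and that of C4-C1, 0.30, are about the same. The remaining ring atoms carry an N9-C7 bond order of 1.74 at the transition state, a C8-C7 bond order of 1.11 and a C1-C8 bond order of 1.40. The two carbon-oxygen bonds show a C4-O6 bond order of 2.35 and a C1-O2 bond order of 2.02.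

Where does that put us along the path? N9-C4 has made 75% of its change in bond order, and C4-C1 has made 66% of its change in bond order. On average the two breaking bonds stand at 70% of their change in bond order. Seen as a whole, the path has a single stage. The blind forecast that the transition state would be central does not hold: the transition state is late.

That leaves the energies, which we have kept for the end of the board. Unless something else is named, an energy here is an electronic energy at B3LYP-D3(BJ)/def2-SVP in the gas phase, and a barrier is counted from the minimum at the reactant end of the path. For the step from end to end we write down a reaction energy of 29.1 kcal/mol in electronic energy between the minima at the two ends of the path at B3LYP-D3(BJ)/def2-SVP in the gas phase. For the climb the calculation gives a 41.3 kcal/mol barrier in electronic energy above the minimum at the reactant end of the path at B3LYP-D3(BJ)/def2-SVP in the gas phase. The blind forecast of 33.0 kcal/mol for the barrier in electronic energy above the minimum at the reactant end of the path at B3LYP-D3(BJ)/def2-SVP in the gas phase came out 8.3 kcal/mol too low. For steps of this kind the more reliable ωB97M-V/def2-TZVP puts the reaction energy about 9 kcal/mol lower than B3LYP-D3(BJ)/def2-SVP does, which would make it about +20 kcal/mol for this step.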